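`COC(=O)[C@:10]12[CH:11]=[CH:1][C@H:9]([CH2:3][CH2:2]1)[C:8](C#N)=[C:5]2C#N`

The bridgehead carbon C10 of `COC(=O)[C@:10]12[CH:11]=[CH:1][C@H:9]([CH2:3][CH2:2]1)[C:8](C#N)=[C:5]2C#N` carries a methyl ester group, and the bridgehead carbon C9 carries one hydrogen. Next to C10 stands C5 and next to C9 stands C8, and each of these two alkene carbons carries a cyano group. The whole step, with its labelled atoms, is `COC(=O)[C@:10]12[CH:11]=[CH:1][C@H:9]([CH2:3][CH2:2]1)[C:8](C#N)=[C:5]2C#N>>COC(=O)[c:10]1[cH:11][cH:1][cH:9][c:8](C#N)[c:5]1C#N.[CH2:3]=[CH2:2]`. The step drawn here, read from left to right, is a retro-Diels-Alder loss of an alkene from a bicyclooctadiene to an arene. C10 is a quaternary carbon, bonded to the ester carbon, C11, C5 and C2; C9 is bonded to its hydrogen, C1, C3 and C8. Three bridges join these two bridgeheads: the alkene unit of C11 and C1, with one hydrogen on each carbon; the alkene unit of C5 and C8, with its two cyano groups; and the saturated unit of C2 and C3, two methylene groups without substituents. C2 is attached to C10, and C3 is attached to C9. Two bonds break, C10-C2 and C9-C3, and no new sigma bond forms. C3-C2 rises to a double bond, and the two methylene groups leave as ethylene. C10-C11, C10-C5, C1-C9 and C9-C8 gain double-bond character. C11-C1 and C8-C5, double bonds as drawn in the reactant, become bonds of the new ring. That ring is a six-membered benzene ring, in which C10 bears the ester group, C5 and C8 each bear a cyano group, and C9, C1 and C11 each bear one hydrogen. Electronic energies in the gas phase, barriers from the reactant at its lowest located minimum; both levels on geometries from B3LYP-D3(BJ)/def2-SVP. This step's barrier reads 29.6 kcal/mol at B3LYP/def2-SVP and 28.6 kcal/mol at B3LYP-D3(BJ)/def2-SVP, a move by -1.0 kcal/mol. Among the 112 steps of its class computed alike the median move is -1.1 kcal/mol; between -1.5 kcal/mol and -0.8 kcal/mol lie eight of ten: this step lies inside that span. In eight of ten or more of these steps the class's median, added to the barrier at B3LYP/def2-SVP, gave the barrier at B3LYP-D3(BJ)/def2-SVP to within 0.4 kcal/mol: on a next step of the class computed alike allow for that much. On this step itself 29.6 kcal/mol with the median added gives 28.5 kcal/mol, 0.1 kcal/mol from the 28.6 kcal/mol at B3LYP-D3(BJ)/def2-SVP: within that allowance; without the median added the miss is 1.0 kcal/mol; this step is itself among the 112 steps counted.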